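`O=C(O)[C@@H:5]1[C@H]2O[C@H](CC2)[C@H:1]1[C:8]([NH:4][c:7]1cccc[c:3]1/C(=N\Nc1ccccc1)C)=[O:2]`

Every bond stays in place from start to end, and both ends are drawn alike. The bridged ring, the acid on C5 and the hydrazone on C3 all keep their positions. `O=C(O)[C@@H:5]1[C@H]2O[C@H](CC2)[C@H:1]1[C:8]([NH:4][c:7]1cccc[c:3]1/C(=N\Nc1ccccc1)C)=[O:2]` I read the moving part first. C8-N4 joins the carbonyl carbon to the nitrogen that carries H4 and the benzene ring. What happens here is a rotation around the carbon-nitrogen bond in an N-aryl amide. I take all my figures from one place. OrbMol v2 (a neural network potential) gave geometries and energies. I follow the two groups on N4. In the starting form C7 stands on the side of O2, and in the final form H4 does.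

The forecaster saw the drawing, the type of step and a note on the start, and no number. It read C8-N4 as a secondary anilide bond with partial double-bond character, and it pointed H4 towards the imine nitrogen of the hydrazone on C3, mistakenly taking the start to be especially well stabilised by a hydrogen bond there, when in this Z hydrazone the imine lone pair points away from H4. It reasoned that turning had to break the overlap of the amide nitrogen lone pair with the carbonyl and give up that supposed hydrogen bond, though the aryl ring already drew on the lone pair and lowered the intrinsic cost compared with an alkyl amide. Squeezing the ortho-substituted ring past the bicyclic group at C1 added to the bill. For the end it pictured the aryl group thrust towards C1 and twisted out of plane, with conjugation and the supposed imine contact lost and only a weak contact between H4 and the acid on C5 to pay a little back. At the saddle it had the nitrogen pyramidalise and the double-bond character vanish, which stretched the axis.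

Now I turn to the calculation. OrbMol v2 was fitted to ωB97M-V in def2-TZVPD. I need the ground for the energies. The measure is gas-phase electronic energy, from the starting form. The calculation returns a climb of 13.2 kcal/mol to the saddle point. One starting conformer stands behind the barrier. For the barrier the forecast came to 19.0 kcal/mol, 5.8 kcal/mol too high. The step ends 7.4 kcal/mol above its start. On end minus start the forecaster gave 6.0 kcal/mol, which is 1.4 kcal/mol too low. I also note a return barrier of 5.8 kcal/mol.

Now I look at the geometry. C8-N4 reads 1.44 Å at the top of the barrier, against 1.38 Å in the starting form and 1.37 Å in the final form. The guess of 1.43 Å for the axis at the saddle point was 0.01 Å too short. What does the carbonyl do? In the starting form C8-O2 is 1.21 Å, at the top of the barrier 1.20 Å, in the final form 1.22 Å. And the nitrogen? The total of the bond angles around N4 goes from 348° in the starting form to about 340° at the top of the barrier and to 358° in the final form. Where do the two groups on N4 go? At the top of the barrier the torsion angle O2-C8-N4-H4 comes to 72°; it is about 165° in the starting form and about 10° in the final form. The dihedral angle O2-C8-N4-C7 moves from about 25° in the starting form to -56° at the top of the barrier and to about -155° in the final form. At the top of the barrier both groups on N4 lean toward O2, one on each face of the carbonyl plane. What else moves? The group joined through C7-N4 turns as well. The departure from flat about C7-N4 moves from about 60° in the starting form to about 15° at the top of the barrier and to about 40° in the final form. A turn about C8-C1 comes with the motion. The dihedral angle N4-C8-C1-C5 is about 170° in the starting form, -177° at the top of the barrier and about -145° in the final form. I close with a limit on this work. Just one of the two ways over the top was computed.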